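Let's begin with what sits on the atoms that react, and put the whole step on the board: `C[c:9]1[n:4][n:11][cH:10][n:7][n:3]1.CS[C:5]#[CH:2]>>CS[C:5]1=[CH:2][C@H:10]2[N:11]=[N:4][C@:9]1(C)[N:3]=[N:7]2`.

On the left, the six-membered ring of `C[c:9]1[n:4][n:11][cH:10][n:7][n:3]1` holds four nitrogen atoms and two carbon atoms. C9 carries a methyl group, and C10, opposite it in the ring, carries a hydrogen. In `[CH:2]#[C:5]SC`, C5 carries the methylthio group and C2 carries a hydrogen. Now we read across the arrow. Two bonds form, C9-C5 and C10-C2, so the carbon with the methyl group meets the carbon with sulfur, and the two carbons bearing hydrogen meet each other. In the product, C9 and C10 are joined by three two-atom bridges. N3-N7 and N4-N11 are drawn as double bonds there, and C5-C2, a triple bond on the left, is drawn as a double bond.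

As drawn, from left to right, this step is a Diels-Alder reaction of an azine with an alkyne.

We have one set of geometries for this step: the saddle point and the minima on both sides were optimised at B3LYP-D3(BJ)/def2-SVP, and each other level is a single point on those geometries. What does the climb to this saddle point cost? How much does that figure differ from level to level?

We fix the convention here: energies are given in electronic energy at B3LYP-D3(BJ)/def2-SVP in the gas phase and a barrier is counted from the separated molecules, unless something else is named. For this saddle point, we start with a barrier of 13.3 kcal/mol in electronic energy above the separated molecules at B3LYP-D3(BJ)/def2-SVP in the gas phase. The first single point gives a barrier of 15.6 kcal/mol in electronic energy above the separated molecules at M06-2X/6-311+G(d,p)//B3LYP-D3(BJ)/def2-SVP in the gas phase. The second gives a barrier of 18.1 kcal/mol in electronic energy above the separated molecules at ωB97X-D/def2-SVP//B3LYP-D3(BJ)/def2-SVP in the gas phase.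

Now the other end of the step, the product `CSC1=C[C@H]2N=N[C@]1(C)N=N2`. We write down a reaction energy that comes to -42.2 kcal/mol in electronic energy between the separate, relaxed molecules of the two sides at B3LYP-D3(BJ)/def2-SVP in the gas phase. Beneath it goes a reaction energy that comes to -41.9 kcal/mol in electronic energy between the separate, relaxed molecules of the two sides at M06-2X/6-311+G(d,p)//B3LYP-D3(BJ)/def2-SVP in the gas phase. The last line here is a reaction energy that comes to -43.5 kcal/mol in electronic energy between the separate, relaxed molecules of the two sides at ωB97X-D/def2-SVP//B3LYP-D3(BJ)/def2-SVP in the gas phase.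

Back at the saddle point, we take the shifts against the geometry's own level, in the same order. Going from B3LYP-D3(BJ)/def2-SVP to M06-2X/6-311+G(d,p)//B3LYP-D3(BJ)/def2-SVP, in electronic energy in the gas phase, raises the barrier, counted from the separated molecules, by 2.3 kcal/mol. Likewise, going from B3LYP-D3(BJ)/def2-SVP to ωB97X-D/def2-SVP//B3LYP-D3(BJ)/def2-SVP, in electronic energy in the gas phase, raises the barrier, counted from the separated molecules, by 4.8 kcal/mol.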